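`C[C:6]([C:11](O)=[O:7])=[CH2:2].[H]/N=[CH:10]/[NH2:9]`

Eight atoms make up the ring at the saddle point: C6, H10, C10, N9, H9, O7, C11 and C2. I walk round it once. On one side stands `[CH2:2]=[C:6](C)[C:11](=[O:7])O`, on the other `[H]/N=[CH:10]/[NH2:9]`. C10 carries H10 and N9 carries H9, and both hydrogens leave this molecule. C10-H10 breaks. N9-H9 breaks. H10 lands on C6, where the new C6-H10 bond forms. H9 lands on O7, where O7-H9 forms. C11-C2 forms as well, and it closes a ring of three carbons in `C[CH:6]1[CH2:2][C:11]1(O)[OH:7]`. C11-O7 drops to a single bond. C6-C2 drops to a single bond. N9-C10 rises to a double bond, and `N=C=N` is what remains of the partner.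

That settles the bonds. Now the geometries. The saddle point and the minima on both sides were optimised at B3LYP-D3(BJ)/def2-SVP. Every other level is a single point on those geometries. Questions stay open. How high is this saddle point? What does the step cost overall? How far do those numbers differ from level to level?

What follows is electronic energy at B3LYP-D3(BJ)/def2-SVP in the gas phase wherever nothing else is named, with each barrier counted from the separated molecules. I start at the geometry's own level. The calculation finds a 79.9 kcal/mol barrier in electronic energy above the separated molecules at B3LYP-D3(BJ)/def2-SVP in the gas phase. For the step as a whole I note a 35.1 kcal/mol reaction energy in electronic energy between the separate, relaxed molecules of the two sides at B3LYP-D3(BJ)/def2-SVP in the gas phase.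

I keep the structures and go by the names of the levels. Next I write down an 85.0 kcal/mol barrier in electronic energy above the separated molecules at B3LYP/def2-SVP//B3LYP-D3(BJ)/def2-SVP in the gas phase. The step as a whole comes to a 35.1 kcal/mol reaction energy in electronic energy between the separate, relaxed molecules of the two sides at B3LYP/def2-SVP//B3LYP-D3(BJ)/def2-SVP in the gas phase. I set this beside my starting level: in electronic energy in the gas phase, the change from B3LYP-D3(BJ)/def2-SVP to B3LYP/def2-SVP//B3LYP-D3(BJ)/def2-SVP raises the barrier, counted from the separated molecules, by 5.1 kcal/mol.

Now the basis set changes as well. I write down a 90.0 kcal/mol barrier in electronic energy above the separated molecules at M06-2X/def2-TZVP//B3LYP-D3(BJ)/def2-SVP in the gas phase. For the whole step I have a 29.2 kcal/mol reaction energy in electronic energy between the separate, relaxed molecules of the two sides at M06-2X/def2-TZVP//B3LYP-D3(BJ)/def2-SVP in the gas phase. Again I look back to my starting level: in electronic energy in the gas phase, the change from B3LYP-D3(BJ)/def2-SVP to M06-2X/def2-TZVP//B3LYP-D3(BJ)/def2-SVP raises the barrier, counted from the separated molecules, by 10.1 kcal/mol.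

One level remains. Here the saddle point stands at a 93.5 kcal/mol barrier in electronic energy above the separated molecules at ωB97M-V/def2-TZVP//B3LYP-D3(BJ)/def2-SVP in the gas phase. The whole step comes to a 32.4 kcal/mol reaction energy in electronic energy between the separate, relaxed molecules of the two sides at ωB97M-V/def2-TZVP//B3LYP-D3(BJ)/def2-SVP in the gas phase. One last look back: in electronic energy in the gas phase, the change from B3LYP-D3(BJ)/def2-SVP to ωB97M-V/def2-TZVP//B3LYP-D3(BJ)/def2-SVP raises the barrier, counted from the separated molecules, by 13.6 kcal/mol.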